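`CC(C)[C:5]1=[CH:9][C:2](=O)[C@@H:1]1[Si](C)(C)C`

Let us start with the ring as drawn. It has four atoms: C1, C2, C9 and C5. C1 is the saturated ring carbon, and it carries the trimethylsilyl group and one hydrogen. Its neighbour C2 is the carbonyl carbon. C5, the other neighbour of C1, carries the isopropyl group and is doubly bonded to C9, which carries one hydrogen.

Here is the step on our board: `CC(C)[C:5]1=[CH:9][C:2](=O)[C@@H:1]1[Si](C)(C)C>>CC(C)/[C:5]([CH:9]=[C:2]=O)=[CH:1]/[Si](C)(C)C`. As drawn, from left to right, this step is an electrocyclic ring opening of a cyclobutenone to a vinylketene. Reading the two sides, C2-C1 breaks. C2-C9 rises to a double bond, C5-C1 rises to a double bond, and C9-C5 drops to a single bond.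

What should this cost? The forecaster reasoned that opening the four-membered ring should pay. It reasoned that the cumulated ketene should cost about as much again. The forecaster concluded that the ketene side should lie above the ring. For the climb, the forecaster pictured a strong carbon-carbon bond stretching before the conjugation of the ketene develops. It reasoned that the silyl group on C1 should lower the barrier by rotating inward. The forecaster judged the isopropyl group on C5 to be a spectator.

Now we want a number, and we fix our convention: energies are given in electronic energy at ωB97M-V/def2-TZVP//B3LYP-D3(BJ)/def2-SVP in the gas phase, unless something else is named, and a barrier is counted from the reactant at its lowest located minimum. The calculation finds a barrier in electronic energy above the reactant at its lowest located minimum at ωB97M-V/def2-TZVP//B3LYP-D3(BJ)/def2-SVP in the gas phase that comes to 25.0 kcal/mol. The blind forecast of 27.0 kcal/mol for the barrier in electronic energy above the reactant at its lowest located minimum at ωB97M-V/def2-TZVP//B3LYP-D3(BJ)/def2-SVP in the gas phase was 2.0 kcal/mol too high, which counts as a hit.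

That is the bare electronic climb, so we walk through the other kinds of energy. With the zero-point term we write a barrier in electronic energy with zero-point energy above the reactant at its lowest located minimum at ωB97M-V/def2-TZVP//B3LYP-D3(BJ)/def2-SVP in the gas phase that comes to 23.6 kcal/mol. The enthalpy of activation is the enthalpy of the saddle point minus that of the reactant, with zero-point and thermal terms included in both. On that footing we have a barrier in enthalpy above the reactant at its lowest located minimum at ωB97M-V/def2-TZVP//B3LYP-D3(BJ)/def2-SVP in the gas phase that comes to 23.5 kcal/mol. For free energy we put down a barrier in free energy (harmonic, 1 atm) above the reactant at its lowest located minimum at ωB97M-V/def2-TZVP//B3LYP-D3(BJ)/def2-SVP in the gas phase that comes to 23.6 kcal/mol. Treating the low modes gives a barrier in free energy (low modes after Grimme, 1 atm) above the reactant at its lowest located minimum at ωB97M-V/def2-TZVP//B3LYP-D3(BJ)/def2-SVP in the gas phase that comes to 23.7 kcal/mol. Changing the standard state, we write a barrier in free energy (harmonic, 1 M) above the reactant at its lowest located minimum at ωB97M-V/def2-TZVP//B3LYP-D3(BJ)/def2-SVP in the gas phase that comes to 23.6 kcal/mol. With both changes in place we have a barrier in free energy (low modes after Grimme, 1 M) above the reactant at its lowest located minimum at ωB97M-V/def2-TZVP//B3LYP-D3(BJ)/def2-SVP in the gas phase that comes to 23.7 kcal/mol.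

Next comes the method. On the geometries optimised at B3LYP-D3(BJ)/def2-SVP, the saddle point's and those of the minima on both sides, the barrier in electronic energy above the reactant at its lowest located minimum in the gas phase comes to 22.4 kcal/mol at B3LYP-D3(BJ)/def2-SVP, 23.6 kcal/mol at B3LYP/6-31G(d), 25.6 kcal/mol at PBE0-D3(BJ)/def2-SVP, 26.6 kcal/mol at ωB97X-D/def2-TZVP and 25.0 kcal/mol at ωB97M-V/def2-TZVP. We write each shift beside its method. First, set against B3LYP-D3(BJ)/def2-SVP, B3LYP/6-31G(d)//B3LYP-D3(BJ)/def2-SVP raises the barrier, counted from the reactant at its lowest located minimum, by 1.2 kcal/mol, both in electronic energy in the gas phase. Next, set against B3LYP-D3(BJ)/def2-SVP, PBE0-D3(BJ)/def2-SVP//B3LYP-D3(BJ)/def2-SVP raises the barrier, counted from the reactant at its lowest located minimum, by 3.3 kcal/mol, both in electronic energy in the gas phase. Then, set against B3LYP-D3(BJ)/def2-SVP, ωB97X-D/def2-TZVP//B3LYP-D3(BJ)/def2-SVP raises the barrier, counted from the reactant at its lowest located minimum, by 4.3 kcal/mol, both in electronic energy in the gas phase.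

Continuum solvent closes this part of the board. Going from the gas phase to a conductor-like polarizable continuum model of toluene at B3LYP-D3(BJ)/def2-SVP, in electronic energy, raises the barrier, counted from the reactant at its lowest located minimum, by 1.1 kcal/mol, and going from the gas phase to the SMD (solvation model based on density) continuum model of toluene at B3LYP-D3(BJ)/def2-SVP, in electronic energy, raises the barrier, counted from the reactant at its lowest located minimum, by 1.2 kcal/mol. Then we take the second solvent. Going from the gas phase to a conductor-like polarizable continuum model of acetonitrile at B3LYP-D3(BJ)/def2-SVP, in electronic energy, raises the barrier, counted from the reactant at its lowest located minimum, by 2.1 kcal/mol, and going from the gas phase to the SMD (solvation model based on density) continuum model of acetonitrile at B3LYP-D3(BJ)/def2-SVP, in electronic energy, raises the barrier, counted from the reactant at its lowest located minimum, by 2.1 kcal/mol.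

Where does the step lead? We note a reaction energy in electronic energy between the minima at the two ends of the path at ωB97M-V/def2-TZVP//B3LYP-D3(BJ)/def2-SVP in the gas phase that comes to 2.5 kcal/mol. We also note a reaction energy in electronic energy between the minima at the two ends of the path at B3LYP-D3(BJ)/def2-SVP in the gas phase that comes to 1.0 kcal/mol. The separate molecules show a reaction energy in electronic energy between the separate, relaxed molecules of the two sides at ωB97M-V/def2-TZVP//B3LYP-D3(BJ)/def2-SVP in the gas phase that comes to 3.3 kcal/mol. The blind forecast of 4.0 kcal/mol for the reaction energy in electronic energy between the separate, relaxed molecules of the two sides at ωB97M-V/def2-TZVP//B3LYP-D3(BJ)/def2-SVP in the gas phase was 0.7 kcal/mol too high, which counts as a hit.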